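Which bonds have to be made and which have to be broken in `CC(=O)[N:5]=[S@:9](c1ccccc1)[CH2:6][C:4](Cl)=[CH2:2]>>CC(=O)[N:5]([CH2:2][C:4](Cl)=[CH2:6])[S:9]c1ccccc1`?

C2-N5 has to be made and C6-S9 has to be broken. The step drawn here, read from left to right, is a [2,3] rearrangement of an allyl sulfilimine to an N-allyl sulfenamide.

On the left stands `[CH2:2]=[C:4](Cl)[CH2:6][S@:9](=[N:5]C(C)=O)c1ccccc1`, the sulfilimine. S9 is drawn there with a double bond to nitrogen N5 and a single bond to the methylene carbon C6, and it bears a phenyl ring. N5 bears an acetyl group, and C2 stands apart from it in the drawing. The allyl part is a chain of three carbons, C6, C4 and C2. The middle carbon C4 bears the chlorine. C2 is the terminal methylene carbon, with two hydrogens and no other substituent, and it is doubly bonded to C4.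

On the right stands `[CH2:6]=[C:4](Cl)[CH2:2][N:5]([S:9]c1ccccc1)C(C)=O`, the sulfenamide. N5 now has three single bonds, to the acetyl carbon, to S9 and to C2. S9 has two single bonds, one to N5 and one to the phenyl ring, and the link between nitrogen and sulfur is drawn single on this side. Within the chain, C4-C6 rises to a double bond and C2-C4 drops to a single bond. C6 is the terminal methylene carbon on this side, with its two hydrogens. The left side carries a stereo mark at S9, and the right side has none at that atom.

Geometries, harmonic frequencies and energies are all computed at B3LYP-D3(BJ)/def2-SVP in the gas phase; throughout this class one molecule becomes another; the two reaction energies told here are taken between the reactant and the product, each at its lowest located minimum, as the product side's energy less the reactant side's. This step has an electronic reaction energy of -31.6 kcal/mol; with zero-point energy it stands at -30.3 kcal/mol: a correction of +1.3 kcal/mol. Every vibration keeps some energy even at absolute zero, its zero-point energy, and the correction is the change of that energy; as many molecules leave as entered, and what changes is how stiff the vibrations are. Taking every class together, over 17,607 computed steps in which one molecule becomes another, none larger than 26 non-hydrogen atoms, the middle one of the corrections is 0.0 kcal/mol; four in five stay between -0.9 kcal/mol and +1.9 kcal/mol; where no class is known, the rule by the count of molecules adds nothing to the electronic reaction energy; keep a margin of 1.9 kcal/mol. In this class by itself 70 steps are counted: a median correction of +1.1 kcal/mol, with four in five from +0.6 kcal/mol to +1.3 kcal/mol; this step lies at the upper end of that range. Knowing the class sharpens the estimate: add 1.1 kcal/mol to the electronic reaction energy of a further step to reach the one with zero-point energy, margin 0.5 kcal/mol, and at least four in five of the counted corrections lie that near the median; both margins are on the correction between the two kinds of energy, neither on the level's own error. On this step the rule by the count of molecules adds nothing: -31.6 kcal/mol against -30.3 kcal/mol computed, 1.3 kcal/mol apart, inside the count's margin of 1.9 kcal/mol. The class's rule yields -31.6 kcal/mol plus 1.1 kcal/mol, that is -30.5 kcal/mol, and leaves 0.2 kcal/mol to the computed -30.3 kcal/mol: inside the class's margin of 0.5 kcal/mol; of the two the class's rule lands nearer. Oxidised sulfur needs a larger basis than def2-SVP. This step's electronic reaction energy is better taken from ωB97M-V/def2-TZVP, which on the same geometries gives -24.1 kcal/mol.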